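The reaction as drawn is `FC(F)(F)[C:9]1=[CH:1][CH2:4]O[CH2:3]1>>FC(F)(F)[c:9]1[cH:1][cH:4]o[cH:3]1.[H][H]`. The step drawn here, read from left to right, is a loss of dihydrogen from a five-membered ring (a 1,4-elimination across the ring). The reacting carbons C4 and C3 are both methylene carbons, and each is bonded to the ring oxygen, so that oxygen stands between the two carbons that give up a hydrogen. C4 carries H4 and a second hydrogen, and C3 carries H3 and a second hydrogen. Next to C4 on its other side lies C1, which bears one hydrogen. Next to C3 on its other side lies C9, which bears the trifluoromethyl group. The reactant is `FC(F)(F)[C:9]1=[CH:1][CH2:4]O[CH2:3]1`. Going round its ring from the oxygen, one meets C4, C1, C9 and C3, then the oxygen again, and the one double bond of the ring joins C1 and C9. The equation has one molecule on the left and two on the right, and no other partner takes part.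

Two bonds break, H4-C4 and C3-H3, one at each carbon bonded to the oxygen. One bond forms, H4-H3, and it makes the dihydrogen molecule `[H][H]`. Within the ring, C4-C1 rises to a double bond, C9-C3 rises to a double bond, and C1-C9 drops to a single bond. No bond of the ring breaks, so the same five atoms stay in the same order, and the oxygen keeps both its carbon neighbours. The trifluoromethyl group stays on C9 through the change as drawn, and its three fluorines stay on their carbon. The organic product is `FC(F)(F)[c:9]1[cH:1][cH:4]o[cH:3]1`, a furan ring with two double bonds, in which C3, C4 and C1 now bear one hydrogen each. Counted from the reactant at its lowest located minimum; in this class one molecule passes through the saddle point; all at B3LYP-D3(BJ)/def2-SVP, geometries and harmonic frequencies too, as an ideal gas at 298.15 K and 1 atm. A Gibbs free energy of activation adds to the electronic barrier the changes in zero-point energy, thermal enthalpy and, times minus the temperature, entropy. This reaction's barrier: 51.8 kcal/mol in electronic energy, 47.6 kcal/mol in free energy; the correction is -4.2 kcal/mol. 159 reactions of the class are counted: their median correction is -4.1 kcal/mol, and four of five run from -4.8 kcal/mol to -3.7 kcal/mol; here it lies inside that range. A margin of 0.7 kcal/mol around the electronic barrier less 4.1 kcal/mol took in at least four in five of these reactions: keep it for a further reaction. 51.8 kcal/mol less 4.1 kcal/mol leaves 47.7 kcal/mol; computed: 47.6 kcal/mol; the gap, 0.1 kcal/mol, lies inside the margin.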